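Start at the reactant end of the path, where every bond still stands as drawn on the left of this scheme, with the reacting atoms labelled: `C[C:9]([CH3:8])=[CH:4][CH-:6][N+:10]#[C:7]c1cc(F)cc(F)c1>>C[C:9](=[CH2:8])/[CH:4]=[CH:6]\[N:10]=[CH:7]\c1cc(F)cc(F)c1`.

As drawn, from left to right, this step is a [1,6] shift of hydrogen from a methyl group, cis to the dipole on the far carbon of the vinyl group, to the nitrile carbon of a C-vinyl nitrile ylide, giving a 2-azatriene.

Take the reactant apart by eye. C6 carries the negative charge and N10 the positive one. Next to N10 sits C7, the nitrile carbon, which holds a phenyl ring with two fluorines on it and has no hydrogen at all. On the other side, C6 is joined to C4, and C4 is double-bonded to C9, which bears two methyl groups. One of those methyl groups is C8, and H8 is one of its three hydrogens. Walk from C8 through C9, C4, C6 and N10 to C7 and you have counted six atoms in a chain, with H8 travelling from one end of it to the other.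

Now the right side of the scheme. The former H8 sits on C7, C8 has become a methylene end, and the other methyl group on C9 is untouched. The formal charges on C6 and N10 are gone. One bond breaks, H8-C8, and one forms, H8-C7. The drawing changes around them as well: C8-C9 rises to a double bond, C4-C6 rises to a double bond, C9-C4 drops to a single bond, and N10-C7 drops from a triple to a double bond.

What I want from the calculation is the height of the climb and where H8 stands along the way. Unless the sentence names something else, read every energy as electronic energy at B3LYP-D3(BJ)/def2-SVP in the gas phase and every barrier as measured from the minimum at the reactant end of the path. The bond orders are of Wiberg's kind, in the IAO basis. The path runs in one stage.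

The atoms to watch are H8, C8 and C7: once 3% of the stretch of the path in which the bonds change lies behind, the electronic energy at B3LYP-D3(BJ)/def2-SVP in the gas phase has come to 4.3 kcal/mol above the minimum at the reactant end of the path; H8-C7 measures 2.08 Å (bond order 0.05), H8-C8 measures 1.11 Å (0.89).

Where does the transition state lie? The transition state comes at 60% of the stretch of the path in which the bonds change.

How high is the climb to that point? The calculation finds a barrier of 10.3 kcal/mol above the minimum at the reactant end of the path, in electronic energy at B3LYP-D3(BJ)/def2-SVP in the gas phase. Beside it stands a barrier of 13.7 kcal/mol above the minimum at the reactant end of the path, in electronic energy at ωB97M-V/def2-TZVP//B3LYP-D3(BJ)/def2-SVP in the gas phase.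

How much of the change in H8-C8 and H8-C7 is done at the top? The two forming and breaking bonds have made 42% of their change in bond order at the transition state, on average: by that measure (under 40% early, over 60% late) it is central; where it lies on the way, in per cent of the stretch, is another measure.

The bonds to look at here are H8-C7 and H8-C8: once 97% of the stretch of the path in which the bonds change lies behind, the electronic energy at B3LYP-D3(BJ)/def2-SVP in the gas phase has come to 5.7 kcal/mol below the minimum at the reactant end of the path; H8-C7 measures 1.10 Å (bond order 0.86), H8-C8 measures 1.97 Å (0.05).

The point at 97% of that stretch is not the path's end: its energy stands 13.2 kcal/mol above the minimum at the product end of the path. The step has a reaction energy that comes to -18.9 kcal/mol between the minima at the two ends of the path, in electronic energy at B3LYP-D3(BJ)/def2-SVP in the gas phase.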